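`[H]/N=[C:3](\C)[C:8](=C)[C:2](O)=[O:7]`

C3-O7 has to form and C8-C3 has to break in this step: `[H]/N=[C:3](\C)[C:8](=C)[C:2](O)=[O:7]>>[H]/N=[C:3](\C)[O:7][C:2](O)=[C:8]=C`. In this step a carbon-oxygen bond forms, a carbon-carbon bond breaks, a carbon-carbon single bond becomes a double bond and a carbon-oxygen double bond becomes a single bond; the steps of its class, steps that start from one molecule, taken from two public data sets and computed anew, all share this pattern of bonds between the same elements. For the class it counts which bonds change and which of them share an atom, nothing else in the molecule; no member has more than 10 non-hydrogen atoms.

The reactant is one open-chain molecule, a carboxylic acid whose carboxyl carbon C2 is joined to C8. C2 bears a hydroxyl group and the doubly bonded oxygen O7. C8 carries a terminal methylene group through a double bond, and its remaining bond goes to C3. C3 is an imine carbon: it bears a methyl group and a double bond to a nitrogen that carries one hydrogen. O7 and C3 have no bond between them in the reactant; C2 and C8 link them. C2-C8 rises to a double bond and C2-O7 drops to a single bond in the same step. At the saddle point C3, O7, C2 and C8 make up a ring of four atoms. The product is again an open chain. Its C3 bears O7 where it bore C8, and O7 now bridges C3 and C2. C2 holds the hydroxyl group, O7 and a double bond to C8, and C8, with a double bond on each side, is the centre of an allene.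

Both barriers count from the minimum at the reactant end of the path, at B3LYP-D3(BJ)/def2-SVP, with geometries and harmonic frequencies of that level, as an ideal gas at 298.15 K and 1 atm; in this class one molecule passes through the saddle point. A free energy of activation holds more than the electronic barrier: the changes in zero-point energy and thermal enthalpy, and the entropy change times minus the temperature. A correction of -2.3 kcal/mol leads from this step's barrier of 82.1 kcal/mol in electronic energy to 79.8 kcal/mol in free energy. 244 of this class's steps give a median correction of -1.8 kcal/mol; their middle four fifths span -3.2 kcal/mol to -0.4 kcal/mol; the step told here lies inside that range. Taking 1.8 kcal/mol off the electronic barrier of each of these steps gave the one in free energy to within 1.4 kcal/mol in at least four cases in five: the margin to keep. Here: 82.1 kcal/mol less 1.8 kcal/mol leaves 80.3 kcal/mol, against 79.8 kcal/mol computed: 0.5 kcal/mol apart, inside the margin.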